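Which groups sit on the reacting atoms of `C=N[C:1]1=[N:2][C:7](=O)[CH2:6]O1>>C=N[C:1]1([N:2]=[C:7]=O)O[CH2:6]1`? The reactant is a five-membered ring made of C1, N2, C7, C6 and one ring oxygen. C1 has three neighbours: the ring oxygen, N2 by a double bond, and, outside the ring, an imine nitrogen whose own double bond runs to a methylene end. C7 is a carbonyl carbon, bonded to N2 and C6 and bearing its oxygen outside the ring. C6 is a methylene carbon between C7 and the ring oxygen, and its two hydrogens are the only ones on a reacting atom. N2 bears nothing beyond its two ring bonds.

Steps of two public data sets, computed anew, with the same pattern of forming, breaking and order-changing bonds between the same elements make up its class.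

Which bonds change? One bond forms, one breaks, and two change their order. C6-C7 breaks. C6-C1 forms. C7-N2 rises to a double bond. C1-N2 drops to a single bond. The ring oxygen stays bonded to C1 and to C6, and the carbonyl oxygen stays on C7.

What shape do the reacting atoms take on the way? At the saddle point they form a ring of four atoms: C1, N2, C7 and C6.

What is new in the product? A three-membered ring, an oxirane, now joins C1, C6 and the oxygen. C6 is a methylene carbon of that ring. C1 now bears the imine nitrogen and N2, and N2 is the nitrogen of an isocyanate group whose central carbon is C7.

On geometries from B3LYP-D3(BJ)/def2-SVP throughout: electronic energies in the gas phase, with barriers from the minimum at the reactant end of the path. At M06-2X/def2-TZVP this step's barrier is 79.7 kcal/mol, at ωB97M-V/def2-TZVP 80.6 kcal/mol: a move by +0.9 kcal/mol. That move has a median of +0.7 kcal/mol in its class (135 steps computed alike) and runs from -1.7 kcal/mol to +2.5 kcal/mol in eight of ten: this step lies inside that span. Add the class's median to a barrier at M06-2X/def2-TZVP: in eight of ten or more of these steps the sum lay within 2.4 kcal/mol of the barrier at ωB97M-V/def2-TZVP; on a next step of the class allow for as much. On this step itself 79.7 kcal/mol with the median added gives 80.4 kcal/mol, 0.2 kcal/mol from the 80.6 kcal/mol at ωB97M-V/def2-TZVP: within that allowance; without the median added the miss is 0.9 kcal/mol; this step is itself among the 135 steps counted.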